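Which bonds must be made and broken between the labelled atoms of `[OH+]=C([CH:5]=[CH2:3])/[CH:6]=[CH:2]/C(F)(F)F>>OC1=[CH:6][C@@H:2](C(F)(F)F)[CH2:3][CH+:5]1`, and how high is the barrier of the step? The step drawn here, read from left to right, is a Nazarov cyclisation. The one bond to be made is C3-C2, which forms between the ends of two alkenyl arms; none is broken outright, while C3-C5 drops to a single bond and C6-C2 drops to a single bond. The reactant is a cation, a ketone protonated at oxygen, and its formal positive charge stands on that oxygen. The carbonyl carbon carries no label and holds both arms. In one arm, a vinyl group, C5 is bonded to the carbonyl carbon, bears one hydrogen and is double-bonded to C3, a methylene end with two hydrogens. In the other arm, C6 is bonded to the carbonyl carbon, bears one hydrogen and is double-bonded to C2, which bears one hydrogen and the trifluoromethyl group. That double bond is drawn trans, with the carbonyl carbon and the trifluoromethyl group on opposite sides. Five carbons thus lie in one chain, from C3 through C5, the carbonyl carbon and C6 to C2. The product is a cation of the same formula, with each hydrogen on the atom that held it in the reactant. C3-C2 closes a five-membered ring of these five carbons. C2 is now a stereocentre bearing hydrogen and the trifluoromethyl group, and C3 is a ring methylene. The former carbonyl carbon bears a hydroxyl group through a carbon-oxygen single bond and has a double bond to C6, and C5, with its one hydrogen, carries the formal positive charge as drawn. Both barriers count from the reactant at its lowest located minimum, at B3LYP-D3(BJ)/def2-SVP in the gas phase, with geometries and harmonic frequencies of that level; in this class one molecule passes through the saddle point. The energy that vibrations keep at absolute zero, the zero-point energy, differs between starting point and saddle point: that difference is added. 21.7 kcal/mol in electronic energy, 20.8 kcal/mol with zero-point energy: a correction of -0.9 kcal/mol. In the 133 reactions counted for this class the median correction is -0.8 kcal/mol, four in five from -1.0 kcal/mol to -0.5 kcal/mol. Taking 0.8 kcal/mol off the electronic barrier of each of these reactions gave the one with zero-point energy to within 0.3 kcal/mol in at least four cases in five: the margin to keep. Here: 20.9 kcal/mol with the median correction, 20.8 kcal/mol by the calculation: 0.1 kcal/mol apart, inside the margin.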